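Here is what we have drawn on the board: `O=C(c1c(O)c(c(OC)cc1OC)C1CCN(C)CC1)/[CH:7]=[CH:5]/c1c(cccc1OC)OC.[cH:2]1o[cH:6][cH:1][cH:3]1>>O1[C@@H:6]2[CH:1]=[CH:3][C@H:2]1[C@H:5]([C@@H:7]2C(=O)c1c(O)c(c(cc1OC)OC)C1CCN(C)CC1)c1c(cccc1OC)OC`. On the left stand the substrate and the furan, and on the right stands one product. In the substrate, C7 and C5 are the two alkene carbons: C7 carries the ketone and C5 carries a ring with two methoxy groups. In the furan, C2 and C6 are the carbons bonded to the ring oxygen, and C3 and C1 lie between them. Comparing the two sides, we see that two bonds form, C5-C2 and C7-C6. C5-C7, C2-C3 and C1-C6 become single, C3-C1 rises to a double bond, and the oxygen bridges C2 and C6 in the product.

In kind, the step is a Diels-Alder reaction.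

Before we write any number, let us hear how somebody might reason from these drawings. The forecaster saw the structures, the changing bonds, the method and the questions, and no number. The forecaster reasoned that the furan would be a poor diene, since it would sacrifice its aromatic stabilisation. The forecaster judged the dienophile to be only moderately activated. It expected the aryl ring on C5 to donate into the enone and reduce its electrophilicity. It expected the lost conjugation of the alkene to count against the reaction as well. The forecaster expected contacts between the furan and the aromatic rings to offset these penalties only in part.

For the two new bonds, the forecaster reasoned that the beta carbon C5 would be the electrophilic end of the enone. It reasoned that C2 should attack there first. The forecaster pictured the negative charge on C7 as a stabilised enolate. The forecaster concluded that C5-C2 would be the more advanced bond and C7-C6 the less advanced one. It expected the donor aryl group to moderate that difference.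

Now we turn to the calculation.

The neural network potential OrbMol v2 provided energies and geometries. The potential aims to copy ωB97M-V/def2-TZVPD. Energies and geometries both carry a correction from a small network taught on similar steps at the potential's target DFT level. Energies are gas-phase electronic energy, measured from the isolated molecules.

How high is the climb? We write down a 20.3 kcal/mol barrier. The blind guess of 23.0 kcal/mol for the barrier ended up 2.7 kcal/mol too high. The path was traced from a single starting conformer.

And how do the two sides of the board compare? Here we have an energy of reaction of -8.9 kcal/mol, between the isolated, relaxed molecules of the two sides.

Next we ask about the bonds themselves. Wiberg bond orders and charges were computed with GFN2-xTB. Between the two partners, the substrate has taken up electron density at the saddle point, and the furan has given up electron density at the saddle point. For the two new bonds, the saddle point has C5-C2 with a bond order of 0.45 in the transition state and C7-C6 with a bond order of 0.26. The alkene bond of the substrate appears there as C5-C7 with a bond order of 1.35. Around the furan ring we note C2-C3 with a bond order of 1.26, C3-C1 with a bond order of 1.55 and C1-C6 with a bond order of 1.33.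

Let us put the finished bonds on the board for reference: the product has a C5-C2 separation of 1.56 Å at the path's end and C7-C6 measuring 1.57 Å at the end of the path.

Now we return to the saddle point, where the board shows C5-C2 at 1.95 Å at the transition state. The forecast of 2.10 Å for C5-C2 ended up 0.15 Å too long. The same picture has C7-C6 of length 2.30 Å in the transition state. The guess of 2.40 Å for C7-C6 was 0.10 Å too long. The carbonyl group on the alkene lies away from the diene (exo), and the other approach is not told here.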